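`CC[C:1]#[N+:8][O-:7].COB(OC)[C:5]#[CH:3]>>CC[c:1]1[n:8][o:7][c:5](B(OC)OC)[cH:3]1`

`CC[C:1]#[N+:8][O-:7].CO[C:5]#[CH:3]>>CC[c:1]1[n:8][o:7][c:5](OC)[cH:3]1`

Each of the two reactions drawn here, read from left to right, is a 1,3-dipolar cycloaddition of a nitrile oxide to an alkyne.

The same nitrile oxide enters the dimethoxyboryl member and the methoxy member: an ethyl group stands on C1, a triple bond joins C1 to N8, and O7 is bonded to N8, with a formal positive charge on N8 and a formal negative charge on O7. Its partner in each member is a terminal alkyne, with a triple bond between C3 and C5 and a hydrogen on C3. In both members two bonds form, C1-C3 and O7-C5, and the drawing shows no bond that breaks. C1-N8 and C3-C5, drawn as triple bonds in the reactants, stay in the product as bonds of the ring, and O7 remains bonded to N8. The one group that is changed sits on C5, an atom that gains a bond: in the dimethoxyboryl member C5 carries a boron atom bearing two methoxy groups, and in the methoxy member C5 carries the oxygen of one methoxy group. Each product is an isoxazole, a ring of five atoms that runs C1, N8, O7, C5, C3, with the ethyl group outside the ring on C1.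

Either member's barrier starts from the separated molecules; at 1.0 kcal/mol or less a gap counts as too close to call; both kinds of energy rest on the geometries computed at B3LYP-D3(BJ)/def2-SVP, and the harmonic frequencies are computed there too; the barriers are given at B3LYP-D3(BJ)/def2-SVP, in the gas phase, all of them; for the free energies every molecule counts as an ideal gas at 1 atm and 298.15 K; at the saddle point the two molecules move as one: of two molecules' translation and rotation only one molecule's is left, and the free energy counts that loss where the electronic energy does not.

In electronic energy the calculation gives 5.9 kcal/mol for the dimethoxyboryl member and 8.3 kcal/mol for the methoxy member, a gap of 2.4 kcal/mol with the dimethoxyboryl member as the lower.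

The dimethoxyboryl member comes to a barrier of 18.3 kcal/mol in free energy, the methoxy member to one of 19.9 kcal/mol; the dimethoxyboryl member's is the lower by 1.6 kcal/mol.

The barriers move by +12.4 kcal/mol for the dimethoxyboryl member and by +11.6 kcal/mol for the methoxy member between electronic energy and free energy; the gap, the methoxy member's barrier less the dimethoxyboryl member's, goes from +2.4 kcal/mol to +1.6 kcal/mol: a move of 0.8 kcal/mol.

Over 182 counted pairs, made of 139 reactions of this class, a barrier's move has a median size of 12.2 kcal/mol, a gap's move one of 0.6 kcal/mol, and eight of ten gaps move by no more than 1.2 kcal/mol; the order that is called in electronic energy, in 99 pairs, stands in free energy in 81, is turned round in 1 and is too close to call in 17; the count takes in this pair too.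

When a further pair of the class is taken up, the gap in free energy is usually found within 1.2 kcal/mol of the gap in electronic energy; a barrier by itself moves by 12.2 kcal/mol in the median, at least twice as far as a gap (0.6 kcal/mol); these numbers leave aside how near the harmonic treatment comes to the truth.

With 0.8 kcal/mol, the move of this pair's gap lies within the allowance of 1.2 kcal/mol; and the order stands: the lower barrier is the dimethoxyboryl member's in electronic energy and in free energy.

How often such an estimate holds was counted on some computed cases of the class; for further cases it may hold less often.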